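Start with the ring in which the bonds change, and read it off the reaction as drawn, `O=[N+]([O-])c1ccc([S@:5](=O)[O:9][CH2:6][C:3](Cl)=[CH2:8])cc1>>O=[N+]([O-])c1ccc([S:5](=O)([CH2:8][C:3](Cl)=[CH2:6])=[O:9])cc1`. At the saddle point the reacting atoms form a ring of five: S5, O9, C6, C3 and C8. As drawn, from left to right, this step is a [2,3] rearrangement of an allyl sulfinate to an allyl sulfone.

What do you see on the left of the arrow? S5 carries O9, O9 carries C6, C6 is joined to C3, C3 bears the chlorine, and C3 is double-bonded to C8. And on the right? C8 is bonded to S5, and O9 is doubly bonded to S5. So C8-S5 forms and C6-O9 breaks. Around them, C8-C3 drops to a single bond, C3-C6 rises to a double bond, and O9-S5 rises to a double bond. The benzene ring with its nitro group stands on S5 at both ends of the arrow.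

Where do the structures come from? The saddle point and the minima on both sides were optimised at B3LYP-D3(BJ)/def2-SVP, and every other level here is a single point on those structures. So what is open? How high is the barrier over this ring at each level? What reaction energy does each level give, and on which side of zero does it stand? How far does each level stand from the level of the optimisation?

Unless the sentence names something else, read every energy as electronic energy at B3LYP-D3(BJ)/def2-SVP in the gas phase and every barrier as measured from the reactant at its lowest located minimum. The calculation opens with a 36.3 kcal/mol barrier at B3LYP-D3(BJ)/def2-SVP in the gas phase, in electronic energy, above the reactant at its lowest located minimum. For the two ends of the step, it has a reaction energy of 4.5 kcal/mol at B3LYP-D3(BJ)/def2-SVP in the gas phase, in electronic energy, between the reactant and the product, each at its lowest located minimum.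

Next comes B3LYP-D3(BJ)/def2-TZVP, which differs from the level of the optimisation in its basis set alone. This single point gives a 29.6 kcal/mol barrier at B3LYP-D3(BJ)/def2-TZVP//B3LYP-D3(BJ)/def2-SVP in the gas phase, in electronic energy, above the reactant at its lowest located minimum. For the two ends of the step, you read a reaction energy of -9.9 kcal/mol at B3LYP-D3(BJ)/def2-TZVP//B3LYP-D3(BJ)/def2-SVP in the gas phase, in electronic energy, between the reactant and the product, each at its lowest located minimum. As for the shift, going from B3LYP-D3(BJ)/def2-SVP to B3LYP-D3(BJ)/def2-TZVP//B3LYP-D3(BJ)/def2-SVP, in electronic energy in the gas phase, lowers the barrier, counted from the reactant at its lowest located minimum, by 6.7 kcal/mol.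

What about B3LYP/6-31G(d)? Here the calculation has a 32.7 kcal/mol barrier at B3LYP/6-31G(d)//B3LYP-D3(BJ)/def2-SVP in the gas phase, in electronic energy, above the reactant at its lowest located minimum. The two ends of the step stand at a reaction energy of 1.0 kcal/mol at B3LYP/6-31G(d)//B3LYP-D3(BJ)/def2-SVP in the gas phase, in electronic energy, between the reactant and the product, each at its lowest located minimum. Going from B3LYP-D3(BJ)/def2-SVP to B3LYP/6-31G(d)//B3LYP-D3(BJ)/def2-SVP, in electronic energy in the gas phase, lowers the barrier, counted from the reactant at its lowest located minimum, by 3.6 kcal/mol.

Now turn to another functional, in M06-2X/6-31G(d). You find a 43.2 kcal/mol barrier at M06-2X/6-31G(d)//B3LYP-D3(BJ)/def2-SVP in the gas phase, in electronic energy, above the reactant at its lowest located minimum. Beside it stands a reaction energy of 2.4 kcal/mol at M06-2X/6-31G(d)//B3LYP-D3(BJ)/def2-SVP in the gas phase, in electronic energy, between the reactant and the product, each at its lowest located minimum. Going from B3LYP-D3(BJ)/def2-SVP to M06-2X/6-31G(d)//B3LYP-D3(BJ)/def2-SVP, in electronic energy in the gas phase, raises the barrier, counted from the reactant at its lowest located minimum, by 6.9 kcal/mol.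

The last level keeps that functional and changes the basis set. On the same structures it has a 38.7 kcal/mol barrier at M06-2X/def2-TZVP//B3LYP-D3(BJ)/def2-SVP in the gas phase, in electronic energy, above the reactant at its lowest located minimum. With it comes a reaction energy of -7.4 kcal/mol at M06-2X/def2-TZVP//B3LYP-D3(BJ)/def2-SVP in the gas phase, in electronic energy, between the reactant and the product, each at its lowest located minimum. And the shift? Going from B3LYP-D3(BJ)/def2-SVP to M06-2X/def2-TZVP//B3LYP-D3(BJ)/def2-SVP, in electronic energy in the gas phase, raises the barrier, counted from the reactant at its lowest located minimum, by 2.4 kcal/mol.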